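The bonds that have to be made and broken in `O=[S:1]1(=O)[CH2:3][CH:7]=[CH:6][C@H:8]1Cl>>O=[S:1]=O.Cl/[CH:8]=[CH:6]/[CH:7]=[CH2:3]` number five, and each of them joins atoms already bonded in the ring. C3-S1 and C8-S1 break, C3-C7 and C6-C8 each rise to a double bond, and C7-C6 drops to a single bond. Read around the reactant `O=[S:1]1(=O)[CH2:3][CH:7]=[CH:6][C@H:8]1Cl`, the five-membered ring runs from S1 through C3, C7, C6 and C8 and back to S1. S1 carries two oxygen atoms, each drawn with a double bond, and S1 keeps both of them as drawn. C3 is a methylene carbon, C7 and C6 bear one hydrogen each, and C8 bears one hydrogen and the chlorine. C8 is also the ring's one stereocentre. The two bonds to S1 are different as drawn: C3-S1 ends at the methylene carbon and C8-S1 at the carbon with the chlorine. Along the four carbons C3, C7, C6 and C8 the reactant has the sequence single, double, single. In the product `[CH2:3]=[CH:7]/[CH:6]=[CH:8]/Cl` the same chain has the sequence double, single, double. This diene is open-chain, carries its chlorine on the terminal carbon C8, and is drawn with the chlorine trans to the rest of the chain across C6-C8, with no stereocentre left. The other product, `O=[S:1]=O`, is S1 with its two oxygen atoms and no carbon. One ring goes in and two open molecules come out. How high is the barrier on the way from the ring to these two molecules?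

Each number in a solvent rests on single points at the gas-phase geometries, in electronic energy at B3LYP-D3(BJ)/def2-SVP, and is set against the gas phase; the barrier is counted from the minimum at the reactant end of the path; up to 0.5 kcal/mol counts as about the same. The calculation finds a barrier of 16.6 kcal/mol in the gas phase. In the conductor-like model acetonitrile raises the barrier by 1.4 kcal/mol and toluene raises it by 0.8 kcal/mol. In SMD acetonitrile raises the barrier by 1.3 kcal/mol and toluene raises it by 0.6 kcal/mol. The conductor-like model and SMD lie within 0.5 kcal/mol of each other in the barrier, for each solvent. By charge is meant the IAO charge. The labelled atoms are the ring atoms S1, C3, C7, C6 and C8 as drawn: C3-S1 and C8-S1 break, C3-C7 and C6-C8 each rise to a double bond, and C7-C6 drops to a single bond. The labelled atoms bear 0.52 e less charge, whatever its sign, at the transition state than at the reactant end of the path. Of every 100 steps computed alike whose labelled atoms bear over 0.10 e less charge, signs aside, at the transition state, acetonitrile in the conductor-like model lowers the barrier in 31, leaves it about the same in 36 and raises it in 33: this step is one of the 33 with the higher barrier; in SMD acetonitrile raises this step's barrier. This step's gas-phase barrier is better taken from ωB97M-V/def2-TZVP, which on the same geometries gives 30.3 kcal/mol.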